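What happens to the bonds in `C=[C:3](/[N:4]=[N:6]/C)[C:9](N)=O>>C=[C:3]=[N:4][N:6](C)[C:9](N)=O`, and how far is the barrier of this step corrected?

C9-N6 has to form and C9-C3 has to break. Sorted by what happens to the bonds, this step stands with steps that start from one molecule, from a public data set, recomputed at one level, in which likewise a carbon-nitrogen bond forms, a carbon-carbon bond breaks, a carbon-nitrogen single bond becomes a double bond and a nitrogen-nitrogen double bond becomes a single bond. Of a structure only the changing bonds, and which of them have an atom in common, decide on membership; 10 non-hydrogen atoms is the largest member's size.

Let us begin with the reactant, a single open-chain molecule. C3 carries three groups: a methylene carbon joined by a double bond, N4 joined by a single bond, and C9 joined by a single bond. C9 is the carbon of a primary amide group, with a doubly bonded oxygen and an amino group on it. N4 and N6 share a double bond, drawn trans, and N6 carries a methyl group. In this step C3-N4 rises to a double bond, and N4-N6 drops to a single bond. At the saddle point, C3, N4, N6 and C9 make up a ring of four atoms. In the product, the new bond C9-N6 gives N6 three neighbours: C9, N4 and the methyl carbon. C3 now bears two double bonds, one to the methylene carbon and one to N4.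

B3LYP-D3(BJ)/def2-SVP, gas phase, for energies, geometries and harmonic frequencies alike; in this class one molecule passes through the saddle point, and both barriers count from the minimum at the reactant end of the path. Vibrations keep half a quantum each even at absolute zero: the zero-point energy; its change on the way to the saddle point goes into the barrier. This step's barrier: 62.9 kcal/mol in electronic energy, 60.8 kcal/mol with zero-point energy; the correction is -2.1 kcal/mol. The class is counted over 31 steps: their median correction is -2.1 kcal/mol, and four in five of them fall between -2.9 kcal/mol and -1.4 kcal/mol; the step told here lies inside that range. With only the electronic barrier of a further step in hand: take off 2.1 kcal/mol, keep 0.8 kcal/mol as margin; at least four of five counted steps lay inside. Applied here the rule yields 60.8 kcal/mol, the calculation 60.8 kcal/mol; that leaves 0.0 kcal/mol, which is inside the margin.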